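Which bonds have to be made and broken in `C/[N+:4]([O-:8])=[CH:1]/c1cccs1.COB(OC)[C:3]#[CH:7]>>COB(OC)[C:3]1=[CH:7][O:8][N:4](C)[C@@H:1]1c1cccs1`? Two bonds form, C1-C3 and O8-C7. No pair of bonded atoms is parted.

The step drawn here, read from left to right, is a 1,3-dipolar cycloaddition of a nitrone to an alkyne.

What does each molecule bring? The nitrone offers a row of three atoms: C1, N4 and O8. C1 is double-bonded to N4 and carries one hydrogen and a thiophene ring, attached through the ring carbon next to sulfur. N4 carries a methyl group and the formal positive charge. O8 is singly bonded to N4 and carries the formal negative charge. The alkyne has its triple bond between C3 and C7. C7 is the terminal carbon, with one hydrogen, and C3 carries a boron atom with two methoxy groups.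

Which ends are joined? C1-C3 links the thiophene-bearing carbon of the nitrone to the boron-bearing carbon of the alkyne. O8-C7 links the oxygen to the hydrogen-bearing carbon.

What becomes of the bonds already present? C1-N4 drops to a single bond. C3-C7, a triple bond in the alkyne, is a double bond in the product.

What is new in the product? A five-membered ring now holds nitrogen and oxygen side by side, with the carbon-carbon double bond between the boron-bearing and hydrogen-bearing carbons. C1 has four single bonds and is a stereocentre, O8 has two single bonds and N4 has three, so both formal charges are gone.

Gas phase, electronic energies, barriers from the complex of the two partners; the geometries come from B3LYP-D3(BJ)/def2-SVP. This step's barrier reads 20.1 kcal/mol at B3LYP/def2-SVP and 19.1 kcal/mol at B3LYP-D3(BJ)/def2-SVP, a move by -1.0 kcal/mol. Over 55 steps of the class, computed alike, that change has a median of -1.9 kcal/mol; its middle eight tenths run from -3.0 kcal/mol to -0.6 kcal/mol: this step lies inside that span. Take what B3LYP/def2-SVP gives for the barrier of a next step computed alike, add the class's median, and the result estimates the B3LYP-D3(BJ)/def2-SVP barrier within an allowance of 1.3 kcal/mol: eight of ten or more of the counted steps lay inside. By themselves this step's two barriers differ by 1.0 kcal/mol; the sum comes to 18.2 kcal/mol with the median, 0.9 kcal/mol away: within the allowance. This step is one of the 55 steps counted.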